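`O=C(C(F)(F)F)[C:10]1=[C:4](c2ccccc2)[O:5][C:3](=[O:8])[C:9]1=[O:2]>>[O+:8]#[C-:3].O=C(C(F)(F)F)[C:10]([C:4](c1ccccc1)=[O:5])=[C:9]=[O:2]`

`c1ccc([C:4]2=[C:10](C3CCC3)[C:9](=[O:2])[C:3](=[O:8])[O:5]2)cc1>>[O+:8]#[C-:3].c1ccc([C:4](=[O:5])[C:10](C2CCC2)=[C:9]=[O:2])cc1`

The pair shown is made of two reactions of a single class: from left to right as drawn, a loss of carbon monoxide from a furan-2,3-dione to an alpha-oxoketene each time.

Both the trifluoroacetyl member and the cyclobutyl member have a single molecule on the left-hand side: a five-membered ring that carries a phenyl group. The ring runs C10, C4, O5, C3, C9 and back to C10, with a double bond between C10 and C4; C3 bears O8, C9 bears O2, and C4 bears the phenyl group. The right-hand side of each reaction holds two molecules: carbon monoxide, made up of C3 and O8, and an open-chain ketene in which C9 bears O2 and C10 bears C4, with O5 and the phenyl group on C4. Two bonds are gone in both reactions, O5-C3 and C3-C9, and the ring is open on the right-hand side. There, C3-O8 rises to a triple bond, O5-C4 rises to a double bond, C9-C10 rises to a double bond, and C10-C4 drops to a single bond.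

The one group that is changed stands on C10. The trifluoroacetyl member has a trifluoroacetyl group there, joined through its carbonyl carbon; the cyclobutyl member has a cyclobutyl group, joined through a carbon of its own ring. On the left-hand side, C10 is a ring atom next to C9, one end of C3-C9. On the right-hand side the group stands on C10 again, the ketene carbon between C9 and C4. C10 is thus itself an atom whose bonds change, through C9-C10 and C10-C4.

The four numbers rest on the structures optimised in the gas phase; two reaction energies within 1.0 kcal/mol of each other are too close to call; otherwise the more negative one is named as the lower; the reaction energies compared are electronic ones, from the single level B3LYP-D3(BJ)/def2-SVP; for both members the reaction energy is taken between the separate, relaxed molecules of the two sides, right-hand side less left-hand side. The trifluoroacetyl member has a reaction energy of 21.0 kcal/mol in the gas phase, the cyclobutyl member one of 24.0 kcal/mol: a difference of 3.0 kcal/mol, and the trifluoroacetyl member lies lower. For the reaction energy in a conductor-like polarizable continuum model of acetonitrile the calculation returns 22.5 kcal/mol for the trifluoroacetyl member and 25.5 kcal/mol for the cyclobutyl member, so that the trifluoroacetyl member lies 3.0 kcal/mol lower. On paper, the cyclobutyl member's reaction forwards and the trifluoroacetyl member's backwards add up to an exchange, whose energy is the cyclobutyl member's reaction energy less the trifluoroacetyl member's. On going from the gas phase to the conductor-like model of acetonitrile the reaction energy of the trifluoroacetyl member shifts by +1.5 kcal/mol, the one of the cyclobutyl member by +1.5 kcal/mol; the difference is +3.0 kcal/mol both times: unchanged to the tenth. Within the class (341 counted pairs from 235 reactions), one reaction energy shifts by 1.7 kcal/mol and a pair's difference by 0.4 kcal/mol (median sizes); in eight pairs out of ten the difference changes by 1.0 kcal/mol at most; of 196 pairs with a lower member in the gas phase, that member is still the lower in the conductor-like model of acetonitrile in 185, the other one in 1, and the call is too close in 10; that count includes this pair. Given a further pair from this class, no correction is applied: the difference in the gas phase is taken over in the conductor-like model of acetonitrile, and eight times out of ten that misses by 1.0 kcal/mol or less; in 185 of the 196 ranked pairs the lower member stays the same; the 0.4 kcal/mol of a difference compares with 1.7 kcal/mol for a reaction energy on its own: at least double; the 1.0 kcal/mol reflects how the differences scatter, not how accurate the continuum model is. The rule holds exactly here: the difference is the same to the tenth at both settings; the ranking is the same both times: the trifluoroacetyl member lies lower in the gas phase and in the conductor-like model of acetonitrile.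

How often such an estimate holds was counted on some computed cases of the class; for further cases it may hold less often.

On the same geometries the more reliable ωB97M-V/def2-TZVP gives gas-phase reaction energies of +11.0 kcal/mol for the trifluoroacetyl member and +15.9 kcal/mol for the cyclobutyl member.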